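`[CH:3]#[N+:8][CH2-:4].FC(F)(F)[C:2]1=[CH:5]CCCC1`

What does one group on the alkene carbon C2 do to a ring-forming step, if trifluoromethyl goes out and nitro comes in?

The trifluoromethyl member is drawn as `[CH:3]#[N+:8][CH2-:4].FC(F)(F)[C:2]1=[CH:5]CCCC1>>FC(F)(F)[C@@:2]12CCCC[C@@H:5]1[CH:3]=[N:8][CH2:4]2`. The nitro member keeps the small partner `[CH:3]#[N+:8][CH2-:4]` and takes `O=[N+]([O-])[C:2]1=[CH:5]CCCC1` as the ring alkene. Read the small partner along its chain: C3, then N8 with a formal plus, then C4 with a formal minus. On the alkene, C2 carries the group and C5 carries a hydrogen. C3-C5 forms and C4-C2 forms in the same step, C5-C2 drops to a single bond, and C3-N8 drops from a triple to a double bond. The product holds a new five-membered ring fused to the old six-membered one.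

The group I am changing is a direct passenger on a reacting atom: it sits on C2, which gains a bond, and C5, its neighbour in the ring, takes the other new bond. As someone deciding which alkene to make, I have a few plain questions. How high is the barrier with each group? What does the swap do at C2, and what at the far end, C3 and C5? How evenly do the two new bonds change? Where does the step end?

Unless something else is named, barriers are counted from the separated molecules and given in electronic energy, in the gas phase, at ωB97M-V/def2-TZVP//B3LYP-D3(BJ)/def2-SVP. Now the swap itself: from the trifluoromethyl member to the nitro member the barrier in electronic energy above the separated molecules at ωB97M-V/def2-TZVP//B3LYP-D3(BJ)/def2-SVP in the gas phase goes down by 4.3 kcal/mol, from 8.5 kcal/mol to 4.2 kcal/mol.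

Next, the two transition states side by side. By bond order is meant the Wiberg bond order in the IAO basis, by charge the IAO charge, at B3LYP-D3(BJ)/def2-SVP. In the calculation, the transition state is early in both members. The two members are about the same in the mean share of their change in bond order that the two forming bonds have made and the charge on C4, all at the transition state.

The group sits on C2, and the bond to look at is C4-C2. What charge does C2 carry while that bond forms? The charge on C2 at the transition state of the nitro member, -0.02 e, is more positive than that at the transition state of the trifluoromethyl member, -0.11 e.

Then the other new bond, C3-C5. What do its two ends carry? The charge on C3 at the transition state of the trifluoromethyl member, -0.10 e, is more negative than that at the transition state of the nitro member, -0.07 e. At the other end, C5 carries -0.13 e on C5 at the transition state of the trifluoromethyl member, against -0.11 e on C5 at the transition state of the nitro member.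

How evenly do the two new bonds change across the pair? The synchronicity at the transition state of the nitro member, 0.63, is smaller than that at the transition state of the trifluoromethyl member, 0.90.

And where does the step end, once the ring is closed? The reaction energy in electronic energy between the separate, relaxed molecules of the two sides at ωB97M-V/def2-TZVP//B3LYP-D3(BJ)/def2-SVP in the gas phase for the trifluoromethyl member, -75.3 kcal/mol, and that for the nitro member, -75.0 kcal/mol, are about the same.

One last question for anyone wary of a single method: what do the two barriers look like at the level used for the geometries? The barrier in electronic energy above the separated molecules at B3LYP-D3(BJ)/def2-SVP in the gas phase for the nitro member, 0.6 kcal/mol, is lower than that for the trifluoromethyl member, 5.5 kcal/mol.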